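On the azide side of `Fc1ccc([N:3]=[N+:7]=[N-:6])cc1.C[C:8]#[C:5]CO>>C[c:8]1[n:6][n:7][n:3](-c2ccc(F)cc2)[c:5]1CO`, an aryl ring sits directly on N3 and carries a fluorine para to that nitrogen; on the alkyne side, C8 carries a methyl group and C5 a hydroxymethyl group. The step drawn here, read from left to right, is a 1,3-dipolar cycloaddition of an azide to an alkyne.

The azide is a chain of three nitrogens: N3 bears the aryl ring, N7 is the middle atom with the formal plus charge, and N6 is the end atom with the formal minus charge. The alcohol is a primary one, with its oxygen one carbon away from C5, and neither alkyne carbon bears a hydrogen. The two ends of the nitrogen chain are the atoms that react, and the two alkyne carbons are their partners. Two bonds form, N3-C5 and N6-C8, and no bond breaks as drawn. C5-C8 is the triple bond of the alkyne, and N7-N6 joins the middle nitrogen to the end nitrogen of the azide. Both are bonds of the new ring in the product, a triazole: a five-membered ring of three nitrogens and two carbons, with the aryl ring on N3, the hydroxymethyl group on C5 and the methyl group on C8.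

Geometries from B3LYP-D3(BJ)/def2-SVP; on them electronic energies in the gas phase, barriers from the complex of the two partners. This step's barrier reads 22.1 kcal/mol at B3LYP-D3(BJ)/def2-SVP and 23.4 kcal/mol at B3LYP-D3(BJ)/def2-TZVP, a move by +1.3 kcal/mol. In its class 93 steps are computed alike, median move +1.9 kcal/mol; between +1.3 kcal/mol and +2.4 kcal/mol fall eight of ten moves: this step lies at the lower edge of that span. Add the class's median to a barrier at B3LYP-D3(BJ)/def2-SVP: in eight of ten or more of these steps the sum lay within 0.6 kcal/mol of the barrier at B3LYP-D3(BJ)/def2-TZVP; on a next step of the class allow for as much. Before anything is added, this step's two barriers stand 1.3 kcal/mol apart; the sum comes to 24.0 kcal/mol with the median, 0.6 kcal/mol away: within the allowance. The 93 steps counted include this step.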